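How does the dimethylboryl group get from one ring carbon to the next here, and how high is the climb?

Begin with the reaction as drawn: `C[B:5](C)[C@H:9]1[CH:6]=[CH:2][CH:8]=[C:4]1F>>C[B:5](C)[C@@H:6]1[CH:9]=[C:4](F)[CH:8]=[CH:2]1`. On the left, boron B5 carries two methyl groups and sits on C9, a ring carbon that also bears one hydrogen. C9 has two ring neighbours, C6 and C4. C4 carries the fluorine and is double-bonded to C8, and C6 is double-bonded to C2, while C2 and C8 are joined by a single bond. That makes a five-membered ring with C9 as its one saturated carbon. On the right, boron sits on C6 and the fluorine is still on C4. So B5-C6 forms and B5-C9 breaks, while C9-C4 and C2-C8 each rise to a double bond, and C6-C2 and C8-C4 each drop to a single bond.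

As drawn, from left to right, this step is a [1,5]-sigmatropic shift of a boryl group around a cyclopentadiene ring.

From the structures one would expect the empty p orbital on boron to let it lean toward C6 as B5-C9 stretches. The forecaster pictured a bridged arrangement in which C9 and C6 would share the boron. The forecaster reasoned that boron would stand about equally far from C9 and C6 at the transition state. It reasoned that the breaking bond and the forming bond should change together. The forecaster expected the transition state near the middle of the path, since reactant and product should lie close in energy. The forecaster expected one single stage with no intermediate and a low barrier.

Now to the calculation. Barriers are counted from the minimum at the reactant end of the path; unless something else is named they are given in electronic energy, in the gas phase, at B3LYP-D3(BJ)/def2-SVP. Throughout, by bond order is meant the Wiberg bond order in the IAO basis, by charge the IAO charge.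

Where does the transition state lie? The transition state lies at 46% of the stretch of the path in which the bonds change. The blind forecast that the transition state would be central holds: judged by how far the bond changes have come at the transition state, 49% on average (under 40% early, over 60% late), the transition state is central; the per cent of the stretch says where it lies on the way, which is another measure.

How high is that transition state? The calculation gives a 3.1 kcal/mol barrier in electronic energy above the minimum at the reactant end of the path at ωB97M-V/def2-TZVP//B3LYP-D3(BJ)/def2-SVP in the gas phase. Beside it stands a 3.5 kcal/mol barrier in electronic energy above the minimum at the reactant end of the path at B3LYP-D3(BJ)/def2-SVP in the gas phase. The blind forecast of 12.0 kcal/mol for the barrier in electronic energy above the minimum at the reactant end of the path at B3LYP-D3(BJ)/def2-SVP in the gas phase came out 8.5 kcal/mol too high.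

Look now at B5-C6 and B5-C9: at 50% of the stretch of the path in which the bonds change the electronic energy at B3LYP-D3(BJ)/def2-SVP in the gas phase is 3.4 kcal/mol above the minimum at the reactant end of the path, with B5-C6 at 1.75 Å (bond order 0.59), B5-C9 at 1.80 Å (0.51).

Do the two boron-carbon bonds change together or one after the other? B5-C6 reaches half of its change at 44% of the stretch of the path in which the bonds change, and B5-C9 reaches half of its change at 50% of that stretch. The blind forecast that the two bonds would change together along the path comes close, with the numbers leaning only slightly against it: they put B5-C6 a little ahead, though not by enough on every measure for a firm call.

As for the shape of the path, the forecast that the path would run in one stage holds: the path has a single stage.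

Then look once more at B5-C6 and B5-C9: at 100% of the stretch of the path in which the bonds change the electronic energy at B3LYP-D3(BJ)/def2-SVP in the gas phase is 0.5 kcal/mol above the minimum at the reactant end of the path, with B5-C6 at 1.62 Å (bond order 0.84), B5-C9 at 2.16 Å (0.20). For the whole step the calculation finds a 0.1 kcal/mol reaction energy in electronic energy between the minima at the two ends of the path at B3LYP-D3(BJ)/def2-SVP in the gas phase.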